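`F[CH:4](F)[C:8](=[O:1])[N-:5][Br:3]`

The carbonyl carbon C8 bears the oxygen O1, the carbon C4 and the nitrogen N5. C4 carries two fluorine atoms and one hydrogen, while N5 holds the formal negative charge and the bromine Br3. The step as drawn runs `F[CH:4](F)[C:8](=[O:1])[N-:5][Br:3]>>F[CH:4](F)[N:5]=[C:8]=[O:1].[Br-:3]`. As drawn, from left to right, this step is a Hofmann rearrangement of an N-haloamide anion to an isocyanate and a halide ion. Reading the two sides against each other, C4-N5 forms, C4-C8 breaks and N5-Br3 breaks, with the bromine leaving as the bromide ion. C8-N5 rises to a double bond in the isocyanate. How high is the saddle point of this change? And how far does the number quoted for that one saddle point move with the kind of energy, the level of theory and the medium?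

Energies are given in electronic energy at ωB97M-V/def2-TZVP//B3LYP-D3(BJ)/ma-def2-SVP (with p functions on hydrogen) in a conductor-like polarizable continuum model of water, unless something else is named, and a barrier is counted from the reactant at its lowest located minimum; the geometries were optimised in that medium too. On this convention, the step has a barrier of 27.0 kcal/mol in electronic energy above the reactant at its lowest located minimum at ωB97M-V/def2-TZVP//B3LYP-D3(BJ)/ma-def2-SVP (with p functions on hydrogen) in a conductor-like polarizable continuum model of water. The first move away from the bare electronic energy includes the zero-point term, and the calculation then arrives at a barrier of 25.2 kcal/mol in electronic energy with zero-point energy above the reactant at its lowest located minimum at ωB97M-V/def2-TZVP//B3LYP-D3(BJ)/ma-def2-SVP (with p functions on hydrogen) in a conductor-like polarizable continuum model of water. Enthalpy gives a barrier of 25.6 kcal/mol in enthalpy above the reactant at its lowest located minimum at ωB97M-V/def2-TZVP//B3LYP-D3(BJ)/ma-def2-SVP (with p functions on hydrogen) in a conductor-like polarizable continuum model of water. Passing to free energy, the harmonic treatment yields a barrier of 24.1 kcal/mol in free energy (harmonic, 1 atm) above the reactant at its lowest located minimum at ωB97M-V/def2-TZVP//B3LYP-D3(BJ)/ma-def2-SVP (with p functions on hydrogen) in a conductor-like polarizable continuum model of water. The treatment of low modes after Grimme gives each vibration an entropy between that of a harmonic oscillator and that of a free rotor, nearer the rotor the softer the vibration, and it leaves zero-point energy and enthalpy harmonic. With this treatment, the saddle point has a barrier of 24.4 kcal/mol in free energy (low modes after Grimme, 1 atm) above the reactant at its lowest located minimum at ωB97M-V/def2-TZVP//B3LYP-D3(BJ)/ma-def2-SVP (with p functions on hydrogen) in a conductor-like polarizable continuum model of water. The standard state comes next. The harmonic treatment now yields a barrier of 24.1 kcal/mol in free energy (harmonic, 1 M) above the reactant at its lowest located minimum at ωB97M-V/def2-TZVP//B3LYP-D3(BJ)/ma-def2-SVP (with p functions on hydrogen) in a conductor-like polarizable continuum model of water. The treatment of low modes yields a barrier of 24.4 kcal/mol in free energy (low modes after Grimme, 1 M) above the reactant at its lowest located minimum at ωB97M-V/def2-TZVP//B3LYP-D3(BJ)/ma-def2-SVP (with p functions on hydrogen) in a conductor-like polarizable continuum model of water.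

Turning to the level of theory, on the geometries optimised at B3LYP-D3(BJ)/ma-def2-SVP (with p functions on hydrogen), the saddle point's and those of the minima on both sides, the barrier in electronic energy above the reactant at its lowest located minimum in a conductor-like polarizable continuum model of water comes to 24.8 kcal/mol at B3LYP-D3(BJ)/ma-def2-SVP (with p functions on hydrogen), 21.9 kcal/mol at B3LYP-D3(BJ)/def2-TZVP, 24.8 kcal/mol at PBE0-D3(BJ)/def2-TZVP and 27.0 kcal/mol at ωB97M-V/def2-TZVP.

The medium is the last item. Beginning with the first of three continuum models, going from the gas phase to a conductor-like polarizable continuum model of dichloromethane at B3LYP-D3(BJ)/ma-def2-SVP (with p functions on hydrogen), both on the geometries optimised in a conductor-like polarizable continuum model of water, in electronic energy, moves the barrier, counted from the reactant at its lowest located minimum, by 0.6 kcal/mol, which counts as about the same. For the second, going from the gas phase to a conductor-like polarizable continuum model of acetonitrile at B3LYP-D3(BJ)/ma-def2-SVP (with p functions on hydrogen), both on the geometries optimised in a conductor-like polarizable continuum model of water, in electronic energy, moves the barrier, counted from the reactant at its lowest located minimum, by 0.8 kcal/mol, which counts as about the same. For the third, going from the gas phase to a conductor-like polarizable continuum model of water at B3LYP-D3(BJ)/ma-def2-SVP (with p functions on hydrogen), both on the geometries optimised in a conductor-like polarizable continuum model of water, in electronic energy, moves the barrier, counted from the reactant at its lowest located minimum, by 0.8 kcal/mol, which counts as about the same.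

The step has a reaction energy in electronic energy between the minima at the two ends of the path at ωB97M-V/def2-TZVP//B3LYP-D3(BJ)/ma-def2-SVP (with p functions on hydrogen) in a conductor-like polarizable continuum model of water that comes to -40.4 kcal/mol. It also has a reaction energy in electronic energy between the minima at the two ends of the path at B3LYP-D3(BJ)/ma-def2-SVP (with p functions on hydrogen) in a conductor-like polarizable continuum model of water that comes to -41.2 kcal/mol.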